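On seeing the structures, the forecaster thought of the groups on the reacting carbons. The step as drawn is `c1(ccc(cc1)Br)N1NC(=O)[C@H](/[CH:5]=[C:1](/[O:9][CH2:8][CH:7]=[CH2:4])c2c(O)ccc(c2)O)C1=O>>C1(=O)NN(C(=O)[C@H]1[C@@H:5]([CH2:4][CH:7]=[CH2:8])[C:1](=[O:9])c1cc(ccc1O)O)c1ccc(Br)cc1`. In kind, the step is a Claisen rearrangement of an allyl enol ether.

In the reactant, C1 carries O9 and a dihydroxyphenyl ring and is double-bonded to C5. C5 bears a five-membered ring with two adjacent nitrogens and two carbonyl groups, and one of the nitrogens carries a bromophenyl group. O9 carries the allyl chain C8, C7, C4, with its double bond between C7 and C4. In the product, C4-C5 forms and C8-O9 breaks. C1-C5 turns into a single bond and O9-C1 becomes a double bond. C7-C8 becomes a double bond and C4-C7 turns into a single bond.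

The forecaster reasoned that the dihydroxyphenyl group on C1 should stabilise the developing dissociative character. The forecaster reasoned that the breaking bond should leave an enolate-like fragment conjugated with that ring. It reasoned that the ring on C5 should stabilise enolate-like charge there a little. The forecaster concluded that the barrier should lie below that of the unsubstituted parent. For the geometry the forecaster expected a dissociative transition state. The forecaster pictured a stretched C8-O9 bond and a long C4-C5 bond. The aryl group on C1 and the substituted C5 were thought to favour a slightly later cleavage and a later bond formation.

A neural network potential named OrbMol v2 produced the energies and coordinates. Counting starts at the reactant-side minimum, with gas-phase electronic energy, save where noted. The step comes with a reaction energy of -17.2 kcal/mol, between the minima at either end. The climb comes out as a 31.2 kcal/mol barrier. The blind guess of 26.0 kcal/mol for the barrier turned out 5.2 kcal/mol too low. The barrier belongs to one initial conformer.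

GFN2-xTB yielded the Wiberg bond orders. For the two bonds drawn as forming and breaking, the computed structure has C4-C5 with a bond order of 0.34 in the transition state and C8-O9 with a bond order of 0.41. Around C1 the picture is C1-C5 with a bond order of 1.42 and O9-C1 with a bond order of 1.41. On the allyl side stand C7-C8 with a bond order of 1.40 and C4-C7 with a bond order of 1.53.

Now the lengths, beginning with the bond that breaks. The carbon-oxygen bond appears as C8-O9 at 1.44 Å at the reactant end, and then as C8-O9 at 1.93 Å at the saddle. The guess of 2.02 Å for C8-O9 proved 0.09 Å too long. The carbon-carbon bond that forms appears as C4-C5 at 1.54 Å at the product end of the path, beside C4-C5 measuring 2.24 Å at the saddle. The forecast of 2.35 Å for C4-C5 turned out 0.11 Å too long. The potential aims to copy ωB97M-V with def2-TZVPD. To agree with DFT on like steps, the energy of the saddle point was lowered by three tenths of a kcal/mol.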